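Study notes, for later use, on this step: `COc1cccc([N:2]=[N+:7]=[N-:3])c1.C[C:4]#[C:5]Br>>COc1cccc(-[n:2]2[n:7][n:3][c:5](Br)[c:4]2C)c1`.

First thought on seeing the structures: the forecaster thought the two new bonds would form in the same transition state with unequal progress.

As drawn, from left to right, this step is a 1,3-dipolar cycloaddition of an azide to an alkyne.

Partner A is `COc1cccc([N:2]=[N+:7]=[N-:3])c1`, which bears N2, N3 and N7, and partner B is `C[C:4]#[C:5]Br`, which bears C4 and C5.

Reading the drawing: in partner A the aryl ring sits on N2, a methoxy group stands meta to that nitrogen on the ring, N7 is the central nitrogen and N3 is the terminal one. In partner B, C4 bears the methyl group and C5 bears the bromine. N2-C4 forms and N3-C5 forms. The product holds a five-membered ring of three nitrogens and two carbons.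

Back to the forecast. The forecaster mistook N3 for the nucleophilic end of the dipole and N2 for the electrophilic one; in an azide the substituted nitrogen is the nucleophilic end and the terminal nitrogen the electrophilic one. It reasoned that C4 would be the electrophilic carbon and that N3, wrongly taken as the nucleophilic end, would pair best with it on electronics alone. It thought the drawn pairing would keep the bromine away from the aryl ring. With those two pulls partly at odds, the two forming bonds should end up similar in length. N3-C5 should be the shorter one because, on the forecaster's mistaken premise, the terminal nitrogen should be the better nucleophile. The forecaster thought the bromine would give some activation and that the aryl azide with its meta methoxy group would be an ordinary dipole. The forecaster reasoned that the exothermic closure to the product ring would place the transition state early.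

Now the calculation. The path runs in one stage.

Geometry comes next. The optimised transition state has N2-C4 at 2.29 Å at the transition state, and the forecast of 2.30 Å for N2-C4 came out 0.01 Å too long, which counts as a hit.

The second forming bond appears with N3-C5 at 2.15 Å; the forecast of 2.20 Å for N3-C5 came out 0.05 Å too long, which counts as a hit.

N2-C4 at the transition state, 2.29 Å, is longer than N3-C5, 2.15 Å.

For scale, the product structure has N2-C4 at 1.37 Å at the product end of the path and N3-C5 at 1.35 Å.

Next question: how far have the bonds come? By bond order is meant the Wiberg bond order in the IAO basis, by charge the IAO charge, at B3LYP-D3(BJ)/def2-SVP.

The transition state carries an N2-C4 bond order of 0.23 at the transition state and an N3-C5 bond order of 0.30.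

N2-C4 has covered 19% of the way to its product bond order, and N3-C5 has covered 22% of the way to its product bond order.

On average the two forming bonds stand at 21% of their change in bond order, with a synchronicity of 0.91 at the transition state.

At the transition state, N3-C5 and N2-C4 are about equally far along.

Inside the partners, the same structure shows an N7-N3 bond order of 2.14 at the transition state and a C4-C5 bond order of 2.45.

The blind forecast that the transition state would be early holds: this is an early transition state.

Energies now, starting with the convention: barriers are counted from the separated molecules; unless something else is named they are given in electronic energy, in the gas phase, at ωB97M-V/def2-TZVP//B3LYP-D3(BJ)/def2-SVP.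

Between the two ends of the step, the calculation gives a reaction energy of -74.7 kcal/mol in electronic energy between the separate, relaxed molecules of the two sides at ωB97M-V/def2-TZVP//B3LYP-D3(BJ)/def2-SVP in the gas phase.

On the frontier orbitals, the gap from the HOMO of partner A to the LUMO of partner B at B3LYP-D3(BJ)/def2-SVP, 6.4 eV, is larger than the gap from the HOMO of partner B to the LUMO of partner A at B3LYP-D3(BJ)/def2-SVP, 5.8 eV.

The cost of reaching the saddle point can be split by partner. The electronic distortion energy of partner A at B3LYP-D3(BJ)/def2-SVP in the gas phase, 18.0 kcal/mol, is larger than that of partner B, 11.4 kcal/mol.

Against that stands an electronic interaction energy of -13.3 kcal/mol between the two distorted partners at the transition state at B3LYP-D3(BJ)/def2-SVP in the gas phase.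

The 18.0 kcal/mol of electronic energy to distort partner A, the 11.4 kcal/mol of electronic energy to distort partner B and the electronic interaction energy of -13.3 kcal/mol between them add up to the barrier of 16.1 kcal/mol in electronic energy above the separated molecules at B3LYP-D3(BJ)/def2-SVP in the gas phase.

The last energy for these notes is a barrier in electronic energy above the separated molecules at ωB97M-V/def2-TZVP//B3LYP-D3(BJ)/def2-SVP in the gas phase that comes to 21.4 kcal/mol.

The blind forecast of 22.5 kcal/mol for the barrier in electronic energy above the separated molecules at ωB97M-V/def2-TZVP//B3LYP-D3(BJ)/def2-SVP in the gas phase came out 1.1 kcal/mol too high, which counts as a hit.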